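The forecaster reasoned that the carbonyl bridge of this ketone should leave as carbon monoxide in a single cyclic event. Before anything rests on that thought, what does the drawing itself fix? The reaction is `O=[N+]([O-])[C:6]1=[CH:8][C@H:4]2CC[C@@H:1]1[C:9]2=[O:2]>>[O+:2]#[C-:9].O=[N+]([O-])[C:6]1=[CH:1]CC[CH:4]=[CH:8]1`. In `[O:2]=[C:9]1[C@H:1]2CC[C@@H:4]1[CH:8]=[C:6]2[N+](=O)[O-]` the carbonyl carbon C9 spans the bridgeheads C1 and C4, a nitro group sits on C6, and C6 is joined to C1 and doubly to C8. The bonds C4-C9 and C1-C9 break, and C9 leaves with O2 as carbon monoxide. C4-C8 and C6-C1 rise to double bonds, C9-O2 rises to a triple bond, C8-C6 drops to a single bond, and what remains is the conjugated diene `O=[N+]([O-])C1=CCCC=C1`.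

What can be said of the two breaking bonds from the structure alone? The forecaster mistakenly argued that the nitro group on C6 would relay charge or radical character away from C1, and that C4 would enjoy no such help; in fact a charge or radical at C4, not at C1, would be conjugated with the nitro group. It expected C1-C9 to be stretched further than C4-C9 at the transition state. The forecaster judged that both bonds would still be partly intact there, and it expected a central transition state. And what of the cost? The forecaster reasoned that the alkene in the ring would let the electrons move around a cycle in an allowed fashion. It expected a barrier well below that of carbon-carbon bond homolysis without such help.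

Three things now need checking: the height, the two lengths, and the place of the saddle point on the path. The height comes first, and its terms have to be fixed before any energy can mean anything: what follows is enthalpy at ωB97M-V/def2-TZVP on geometries from B3LYP-D3(BJ)/def2-SVP in the gas phase wherever nothing else is named, with each barrier counted from the reactant at its lowest located minimum. What does the whole change cost, from the ketone to the separated fragments? The step comes with a reaction energy of 1.8 kcal/mol in enthalpy between the separate, relaxed molecules of the two sides at ωB97M-V/def2-TZVP//B3LYP-D3(BJ)/def2-SVP in the gas phase. And the climb to the saddle point: how much hangs on the choice of functional? With the saddle point and the minima on both sides kept as optimised at B3LYP-D3(BJ)/def2-SVP, the barrier in enthalpy above the reactant at its lowest located minimum in the gas phase comes to 28.2 kcal/mol at B3LYP-D3(BJ)/def2-SVP, 27.5 kcal/mol at B3LYP/6-31G(d), 25.5 kcal/mol at B3LYP-D3(BJ)/def2-TZVP, 29.0 kcal/mol at M06-2X/6-311+G(d,p) and 31.7 kcal/mol at ωB97M-V/def2-TZVP. The blind forecast of 31.0 kcal/mol for the barrier in enthalpy above the reactant at its lowest located minimum at ωB97M-V/def2-TZVP//B3LYP-D3(BJ)/def2-SVP in the gas phase was 0.7 kcal/mol too low, which counts as a hit.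

What lengths do the two bridge bonds start from? The ketone has C4-C9 measuring 1.56 Å at the reactant end of the path, beside C1-C9 measuring 1.55 Å. The optimised saddle point has C4-C9 measuring 2.24 Å at the transition state. The forecast of 2.05 Å for C4-C9 was 0.19 Å too short. For the other bridge bond the calculation finds C1-C9 measuring 1.99 Å. The forecast of 2.25 Å for C1-C9 was 0.26 Å too long. Set side by side, C4-C9 at the transition state, 2.24 Å, is longer than C1-C9, 1.99 Å.

Distances alone leave a question open: how much bonding remains at that point? By bond order is meant the Wiberg bond order in the IAO basis, by charge the IAO charge, at B3LYP-D3(BJ)/def2-SVP. In these terms, the bond order of C4-C9 at the transition state, 0.32, is smaller than that of C1-C9, 0.46. Around the ring the saddle point has C4-C8 with a bond order of 1.46 at the transition state, C6-C1 with a bond order of 1.30 and C8-C6 with a bond order of 1.34. The leaving carbonyl group has C9-O2 with a bond order of 2.27.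

How far along are the two breaking bonds, counted against their whole change? C4-C9 stands at 65% of its change in bond order, and C1-C9 stands at 49% of its change in bond order. On average the two breaking bonds stand at 57% of their change in bond order. Is there any intermediate stop on the way? The path runs in one stage. On where the transition state stands along that path, the blind forecast that the transition state would be central holds: the saddle point is central.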